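`CCC[C:7]1=[C:6](C)[CH2:5][O:8][C:9](=O)[CH2:1]1`

The reactant is a six-membered ring that holds an ester group and one carbon-carbon double bond. Within it, C7 bears a propyl group and C6 a methyl group; these two carbons are the ends of the ring double bond, and the methylene carbons C1 and C5 stand next to them. C1 is bonded to the carbonyl carbon C9, and C5 to the ring oxygen O8. The step as drawn is `CCC[C:7]1=[C:6](C)[CH2:5][O:8][C:9](=O)[CH2:1]1>>CCC[C:7]([C:6](C)=[CH2:5])=[CH2:1].O=[C:9]=[O:8]`. As drawn, from left to right, this step is a retro-hetero-Diels-Alder loss of carbon dioxide from a 3,6-dihydro-2-pyranone to a diene. C1-C9 and C5-O8 break; C1-C7, C6-C5 and O8-C9 rise to double bonds, and C7-C6 drops to a single bond. What remains of the ring is a diene that keeps the propyl and methyl groups.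

The forecaster pictured six electrons moving around a closed loop in one concerted event. It expected the two alkyl groups to lower the barrier slightly, since they should stabilize the developing double bonds. The forecaster argued that the strong carbon-oxygen bonds of carbon dioxide should repay the two sigma bonds lost, and that conjugation in the diene should help. It expected a step running downhill in electronic energy.

For the numbers, the level is ωB97M-V/def2-TZVP//B3LYP-D3(BJ)/def2-SVP in the gas phase and the energies are given in electronic energy, unless something else is named; a barrier is counted from the reactant at its lowest located minimum. The calculation gives a barrier of 43.9 kcal/mol in electronic energy above the reactant at its lowest located minimum at ωB97M-V/def2-TZVP//B3LYP-D3(BJ)/def2-SVP in the gas phase. The blind forecast of 37.0 kcal/mol for the barrier in electronic energy above the reactant at its lowest located minimum at ωB97M-V/def2-TZVP//B3LYP-D3(BJ)/def2-SVP in the gas phase was 6.9 kcal/mol too low. The first correction yields a barrier of 41.7 kcal/mol in electronic energy with zero-point energy above the reactant at its lowest located minimum at ωB97M-V/def2-TZVP//B3LYP-D3(BJ)/def2-SVP in the gas phase. Next comes a barrier of 41.7 kcal/mol in enthalpy above the reactant at its lowest located minimum at ωB97M-V/def2-TZVP//B3LYP-D3(BJ)/def2-SVP in the gas phase. The free energy of activation is the free-energy difference between the saddle point and the reactant, the quantity that enters a rate expression. The harmonic treatment yields a barrier of 42.2 kcal/mol in free energy (harmonic, 1 atm) above the reactant at its lowest located minimum at ωB97M-V/def2-TZVP//B3LYP-D3(BJ)/def2-SVP in the gas phase. Replacing that treatment of the low modes brings a barrier of 41.8 kcal/mol in free energy (low modes after Grimme, 1 atm) above the reactant at its lowest located minimum at ωB97M-V/def2-TZVP//B3LYP-D3(BJ)/def2-SVP in the gas phase. The other standard state carries a barrier of 42.2 kcal/mol in free energy (harmonic, 1 M) above the reactant at its lowest located minimum at ωB97M-V/def2-TZVP//B3LYP-D3(BJ)/def2-SVP in the gas phase and a barrier of 41.8 kcal/mol in free energy (low modes after Grimme, 1 M) above the reactant at its lowest located minimum at ωB97M-V/def2-TZVP//B3LYP-D3(BJ)/def2-SVP in the gas phase.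

The starting point of the count is a choice as well. A second zero yields a barrier of 43.5 kcal/mol in electronic energy above the minimum at the reactant end of the path at ωB97M-V/def2-TZVP//B3LYP-D3(BJ)/def2-SVP in the gas phase.

Now to where the step leads. The path shows a reaction energy of 0.9 kcal/mol in electronic energy between the minima at the two ends of the path at ωB97M-V/def2-TZVP//B3LYP-D3(BJ)/def2-SVP in the gas phase. It also has a reaction energy of 1.0 kcal/mol in electronic energy between the minima at the two ends of the path at B3LYP-D3(BJ)/def2-SVP in the gas phase. The calculation reports a reaction energy of 3.5 kcal/mol in electronic energy between the separate, relaxed molecules of the two sides at ωB97M-V/def2-TZVP//B3LYP-D3(BJ)/def2-SVP in the gas phase. The blind forecast of -8.0 kcal/mol for the reaction energy in electronic energy between the separate, relaxed molecules of the two sides at ωB97M-V/def2-TZVP//B3LYP-D3(BJ)/def2-SVP in the gas phase was 11.5 kcal/mol too low.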